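I start at the reactant end, with every bond still as drawn. One partner is `[CH:6]#[N+:8][CH2-:9]`. It is a chain of three atoms: C6 carries one hydrogen, N8 in the middle carries the formal positive charge, and C9 is a methylene end with the formal negative charge. The other partner is `CO/[CH:2]=[CH:4]/C`. Here C2 bears the methoxy group and C4 bears the methyl group, and a double bond joins the two.

Now the product, `CO[C@H:2]1[CH2:9][N:8]=[CH:6][C@@H:4]1C`. I read a five-membered ring in it. I trace it atom by atom: C2, C9, N8, C6, C4, and back to C2. So two bonds are new. C6-C4 forms. C9-C2 forms. C4-C2 drops to a single bond, and C6-N8 drops from a triple to a double bond. The methoxy group stays on C2 and the methyl group stays on C4.

That leaves me with questions. Do the two new bonds change together or one after the other? Where on the path does the transition state lie? How high is the climb? I commit to answering them in that order of need, walking from the reactant side to the product side.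

I need conventions before any number. For the bonds, bond orders are Wiberg bond orders in the IAO basis. For the energies, what follows is electronic energy at B3LYP-D3(BJ)/def2-SVP in the gas phase wherever nothing else is named, with each barrier counted from the complex of the two partners.

I look at the two carbon-carbon gaps near the start of the stretch. What are the distances there, and what has the energy done? In the calculation, 4% into the stretch of the path in which the bonds change, the electronic energy at B3LYP-D3(BJ)/def2-SVP in the gas phase stands at 8.8 kcal/mol above the complex of the two partners; C6-C4 is 2.67 Å long (bond order 0.06), C9-C2 is 2.68 Å long (0.06).

Next I want the top of the path. As for its place, the transition state comes at 33% of the stretch of the path in which the bonds change. The computed profile has a barrier in electronic energy above the complex of the two partners at B3LYP-D3(BJ)/def2-SVP in the gas phase that comes to 15.4 kcal/mol. A second treatment on the same geometry yields a barrier in electronic energy above the complex of the two partners at ωB97M-V/def2-TZVP//B3LYP-D3(BJ)/def2-SVP in the gas phase that comes to 16.7 kcal/mol.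

Now the question of the two ends of the three-atom chain. I have two gaps to watch, one at C6 and one at C9. Does one close while the other waits? On this, along the path C9-C2 and C6-C4 change together.

What remains is the product end. I look at the same two contacts again, now as ring bonds, and at where the energy stands. At the far end, 100% into the stretch of the path in which the bonds change, the electronic energy at B3LYP-D3(BJ)/def2-SVP in the gas phase stands at 48.0 kcal/mol below the complex of the two partners; C6-C4 is 1.65 Å long (bond order 0.94), C9-C2 is 1.69 Å long (0.92).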